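Groups first, straight off the drawing `FC(F)(F)[C:6]#[N+:5][O-:7].CO/[CH:3]=[CH:1]/C=O>>CO[C@H:3]1[O:7][N:5]=[C:6](C(F)(F)F)[C@@H:1]1C=O`: a trifluoromethyl group on C6, a methoxy group on C3, a formyl group on C1. As drawn, from left to right, this step is a 1,3-dipolar cycloaddition of a nitrile oxide to an alkene.

Left side: `[O-:7][N+:5]#[C:6]C(F)(F)F` is trifluoroacetonitrile oxide, a chain C6, N5, O7 with a formal plus on N5, a formal minus on O7 and a triple bond drawn for C6-N5. Its partner `CO/[CH:3]=[CH:1]/C=O` is a methoxypropenal, with C1 and C3 sharing a double bond and the methoxy and formyl groups drawn trans across it. Right side: `CO[C@H:3]1[O:7][N:5]=[C:6](C(F)(F)F)[C@@H:1]1C=O` is a dihydroisoxazole, a five-membered ring of O7, N5, C6, C1 and C3, and it carries no formal charges. Two bonds are new on the product side: C6-C1 and O7-C3. No pair of labelled atoms loses its bond outright. C1-C3 drops to a single bond, and C6-N5 is drawn as a double bond in the ring. C3 now bears two oxygens, O7 and the methoxy oxygen, and both C1 and C3 are drawn as stereocentres.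

Both levels are run on one set of geometries, from B3LYP-D3(BJ)/def2-SVP; by reaction energy is meant the difference between the separate, relaxed molecules of the two sides; the comparison is of electronic energies in the gas phase. For this step the calculation gives a reaction energy of -43.1 kcal/mol at B3LYP-D3(BJ)/def2-SVP and of -51.1 kcal/mol at ωB97M-V/def2-TZVP; that is a shift of -8.0 kcal/mol. In this class, with 1,539 steps counted, the median shift is -7.2 kcal/mol, with eight of ten between -9.6 kcal/mol and -5.8 kcal/mol; this step is among those counted and lies inside that span. For a further step in this class, the estimate of the reaction energy at ωB97M-V/def2-TZVP is the value at B3LYP-D3(BJ)/def2-SVP less 7.2 kcal/mol, allowing 2.4 kcal/mol, as far as that span reaches from the median; what the margin covers is the shift's spread among the counted steps, not the error of either level. For this step the rule yields -43.1 kcal/mol less 7.2 kcal/mol, that is -50.3 kcal/mol, against -51.1 kcal/mol at ωB97M-V/def2-TZVP, 0.8 kcal/mol away, inside the margin.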